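`O=[N+]([O-])c1ccc([C:4]#[N+:9][CH2-:7])cc1.c1cc([C:2]#[CH:3])co1>>O=[N+]([O-])c1ccc([C:4]2=[N:9][CH2:7][CH:3]=[C:2]2c2ccoc2)cc1`

`O=[N+]([O-])c1ccc([C:4]#[N+:9][CH2-:7])cc1.c1coc([C:2]#[CH:3])c1>>O=[N+]([O-])c1ccc([C:4]2=[N:9][CH2:7][CH:3]=[C:2]2c2ccco2)cc1`

One class holds both reactions shown: taken from left to right as drawn, either one is a 1,3-dipolar cycloaddition of a nitrile ylide to an alkyne.

Same in both: the left-hand side holds the nitrile ylide and a terminal alkyne. In the ylide, a nitrophenyl ring sits on C4, C4 is triply bonded to N9, and N9 carries the methylene end C7. In the alkyne, C2 is triply bonded to C3, and C3 carries a hydrogen. The right-hand side is one molecule, and its new ring is five-membered. Going round that ring: C4, N9, C7, C3, C2, back to C4.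

Two bonds form in both members: C4-C2 and C7-C3. No bond is gone. C2-C3 is triple on the left-hand side and double on the right-hand side. The ylide's carbon-nitrogen triple bond is a carbon-nitrogen double bond in the ring. The formal plus on N9 and the formal minus on C7 are absent from the right-hand side.

The one changed group is the furyl ring on C2, an atom whose bonds change. On the left-hand side it sits on the alkyne carbon; on the right-hand side it sits on the ring carbon between C3 and C4. In the 3-furyl member, one ring carbon separates the attachment carbon from the furan oxygen. In the 2-furyl member, the attachment carbon is bonded directly to that oxygen.

Right-hand side less left-hand side, taken between the separate, relaxed molecules of the two sides: that is either member's reaction energy; the same structures, optimised at B3LYP-D3(BJ)/def2-SVP, are used for both kinds of energy, and the harmonic frequencies come from that level; lower means further towards the negative; at 1.0 kcal/mol or less apart, two reaction energies are too close to call; what is compared throughout is the reaction energy at B3LYP-D3(BJ)/def2-SVP in the gas phase; zero-point correction means adding, for each molecule, the energy that its harmonic vibrations keep at absolute zero.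

In electronic energy, -91.8 kcal/mol is computed as the reaction energy of the 3-furyl member, -92.9 kcal/mol as that of the 2-furyl member: a difference of 1.1 kcal/mol, and the 2-furyl member lies lower.

The reaction energies in the zero-point-corrected energy are -86.3 kcal/mol (the 3-furyl member) and -87.4 kcal/mol (the 2-furyl member): the 2-furyl member is lower in reaction energy by 1.1 kcal/mol.

Run the 2-furyl member's reaction forwards and the 3-furyl member's backwards, on paper: the energy of that exchange is the 2-furyl member's reaction energy less the 3-furyl member's.

The 3-furyl member's reaction energy shifts by +5.5 kcal/mol between electronic energy and the zero-point-corrected energy; the 2-furyl member's shifts by +5.5 kcal/mol; the difference is -1.1 kcal/mol both times: unchanged to the tenth.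

From 187 reactions of this class 175 pairs were formed and counted: the median shift of a reaction energy is 5.7 kcal/mol in size, the median change of a difference 0.1 kcal/mol; eight in ten differences change by 0.7 kcal/mol or less; a lower member can be named in electronic energy in 99 pairs: in the zero-point-corrected energy the same member is lower in 93, the other in none, and the call is too close in 6; this pair is part of that count.

If the pair is a new one of this class, the difference in electronic energy serves as the estimate in the zero-point-corrected energy, to within 0.7 kcal/mol eight times out of ten; the lower member stays the lower in 93 of 99 pairs that can be ranked; the 0.1 kcal/mol of a difference compares with 5.7 kcal/mol for a reaction energy on its own: at least double; whether the harmonic treatment is right in itself, these counts do not say.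

In this pair the difference is the same to the tenth at both settings, within the rule's 0.7 kcal/mol; and the 2-furyl member keeps the lower reaction energy from electronic energy to the zero-point-corrected energy.

How often such an estimate holds was counted on some computed cases of the class; for further cases it may hold less often.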